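All four paths start from the same two molecules, `[CH2-]/[N+](C)=C/C(C)=O` and `C=CCC#N`, and each ends in a five-membered ring that holds one nitrogen, with a methyl group on that nitrogen. The labelled forms show where the change happens. In `C/[N+:9]([CH2-:7])=[CH:5]\[C:2](C)=O` the reacting unit runs from the methylene end C7 through N9 to C5, and C5 carries the acetyl group through C2. In `N#CC[CH:1]=[CH2:4]` C1 and C4 share the double bond, C1 carries the cyanomethyl group, and C4 is the unsubstituted end. Two new carbon-carbon bonds form on every path, one from C5 and one from C7, and C1-C4 and C5-N9 each drop to a single bond. In all four transition states the acetyl carbonyl group is s-cis to the C5-N9 double bond.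

The paths part in two ways. One concerns which end meets which. In `C/[N+:9]([CH2-:7])=[CH:5]\[C:2](C)=O.N#CC[CH:1]=[CH2:4]>>C[N:9]1[CH2:7][C@H:1](CC#N)[CH2:4][C@@H:5]1[C:2](C)=O`, C5-C4 and C7-C1 form; C4 then stands in the ring between C1 and C5, and the two carbons that carry substituents stay apart. In `C/[N+:9]([CH2-:7])=[CH:5]\[C:2](C)=O.N#CC[CH:1]=[CH2:4]>>C[N:9]1[CH2:7][CH2:4][C@H:1](CC#N)[C@@H:5]1[C:2](C)=O`, C5-C1 and C7-C4 form, and those two carbons end up bonded to each other. The other concerns the name of the transition state, endo or exo, and each pairing occurs under both names, as `CC(=O)/[CH:5]=[N+:9](\C)[CH2-:7].N#CC[CH:1]=[CH2:4]>>CC(=O)[C@H:5]1[N:9](C)[CH2:7][CH2:4][C@@H:1]1CC#N` and `CC(=O)/[CH:5]=[N+:9](\C)[CH2-:7].N#CC[CH:1]=[CH2:4]>>CC(=O)[C@H:5]1[N:9](C)[CH2:7][C@H:1](CC#N)[CH2:4]1` set out for exo. The four paths go by the names endo substituted carbons apart, endo substituted carbons bonded, exo substituted carbons bonded and exo substituted carbons apart, with the products `CC(=O)[C@H]1C[C@@H](CC#N)CN1C`, `CC(=O)[C@H]1[C@@H](CC#N)CCN1C`, `CC(=O)[C@@H]1[C@@H](CC#N)CCN1C` and `CC(=O)[C@@H]1C[C@@H](CC#N)CN1C` in that order.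

Three things are open. How far have the new bonds come at each transition state? How high is each barrier? Can the four paths be told apart in energy at all?

The measure of progress is the bond order. By bond order is meant the Wiberg bond order in the IAO basis, at B3LYP-D3(BJ)/def2-SVP. For the energies, barriers are counted from the separated molecules; unless something else is named they are given in electronic energy, in the gas phase, at ωB97M-V/def2-TZVP//B3LYP-D3(BJ)/def2-SVP.

Take the endo substituted carbons apart path, with C5-C4 and C7-C1 as its new bonds. In the optimised structure, C5-C4 has covered 28% of the way to its product bond order at the transition state of the endo substituted carbons apart path, and C7-C1 has covered 34% of the way to its product bond order. From this structure comes a barrier on the endo substituted carbons apart path of 2.6 kcal/mol in electronic energy above the separated molecules at ωB97M-V/def2-TZVP//B3LYP-D3(BJ)/def2-SVP in the gas phase.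

The other endo path joins C5 to C1 and C7 to C4. Here C5-C1 has covered 22% of the way to its product bond order at the transition state of the endo substituted carbons bonded path, and C7-C4 has covered 40% of the way to its product bond order. This transition state comes with a barrier on the endo substituted carbons bonded path of 3.1 kcal/mol in electronic energy above the separated molecules at ωB97M-V/def2-TZVP//B3LYP-D3(BJ)/def2-SVP in the gas phase.

The exo path with that pairing forms the same two bonds. In its optimised structure, C5-C1 has covered 25% of the way to its product bond order at the transition state of the exo substituted carbons bonded path, and C7-C4 has covered 36% of the way to its product bond order. The calculation arrives at a barrier on the exo substituted carbons bonded path of 1.2 kcal/mol in electronic energy above the separated molecules at ωB97M-V/def2-TZVP//B3LYP-D3(BJ)/def2-SVP in the gas phase.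

The remaining exo path returns to C5-C4 and C7-C1. At this saddle point C5-C4 has covered 29% of the way to its product bond order at the transition state of the exo substituted carbons apart path, and C7-C1 has covered 32% of the way to its product bond order. Computed for it is a barrier on the exo substituted carbons apart path of 2.0 kcal/mol in electronic energy above the separated molecules at ωB97M-V/def2-TZVP//B3LYP-D3(BJ)/def2-SVP in the gas phase.

Now the two exo paths side by side. The barrier in electronic energy above the separated molecules at ωB97M-V/def2-TZVP//B3LYP-D3(BJ)/def2-SVP in the gas phase of the exo substituted carbons bonded path and that of the exo substituted carbons apart path lie 0.8 kcal/mol apart, which counts as about the same. The exo substituted carbons bonded path and the exo substituted carbons apart path lie too close to name a winner.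

What of the endo paths? For the bonded pairing, going from the endo substituted carbons bonded path to the exo substituted carbons bonded path lowers the barrier in electronic energy above the separated molecules at ωB97M-V/def2-TZVP//B3LYP-D3(BJ)/def2-SVP in the gas phase by 1.9 kcal/mol, from 3.1 kcal/mol to 1.2 kcal/mol. Across the two pairings, going from the exo substituted carbons bonded path to the endo substituted carbons apart path raises the barrier in electronic energy above the separated molecules at ωB97M-V/def2-TZVP//B3LYP-D3(BJ)/def2-SVP in the gas phase by 1.4 kcal/mol, from 1.2 kcal/mol to 2.6 kcal/mol. Over all four the calculation spans a range of 1.9 kcal/mol between the lowest and the highest value of the barrier in electronic energy above the separated molecules at ωB97M-V/def2-TZVP//B3LYP-D3(BJ)/def2-SVP in the gas phase in the series.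

Where on its path does each transition state stand? The transition state is early in all four paths. How evenly do the two new bonds grow within each transition state? In rising order of the synchronicity at the transition state: the endo substituted carbons bonded path, 0.72; the exo substituted carbons bonded path, 0.81; the endo substituted carbons apart path, 0.89, and the exo substituted carbons apart path, 0.94, about the same. Within that series, C7-C1 and C5-C4 are about equally far along at the transition state of the exo substituted carbons apart path.

The products are a separate question: how do the four compare with the starting molecules? In rising order of the reaction energy in electronic energy between the separate, relaxed molecules of the two sides at ωB97M-V/def2-TZVP//B3LYP-D3(BJ)/def2-SVP in the gas phase: the exo substituted carbons bonded path, -63.1 kcal/mol; the endo substituted carbons apart path, -61.8 kcal/mol, and the endo substituted carbons bonded path, -61.1 kcal/mol, and the exo substituted carbons apart path, -61.1 kcal/mol, about the same.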